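`O=[C:2]=[C:4](Cl)Cl.C[C:3]#[C:9]c1ccco1`

Two new bonds have to be made, C4-C3 and C2-C9, and the reaction as drawn is `O=[C:2]=[C:4](Cl)Cl.C[C:3]#[C:9]c1ccco1>>C[C:3]1=[C:9](c2ccco2)[C:2](=O)[C:4]1(Cl)Cl`. C2 carries the oxygen and C4 carries both chlorines. On the other partner, C3 carries the methyl group and C9 carries the furan ring. No bond comes apart completely. C4-C2 drops to a single bond. C9-C3 is drawn triple on the left and double on the right. The product is a ring of four carbons that holds a carbonyl group, a carbon with two chlorines, and a double bond bearing the methyl group and the furan ring.

As drawn, from left to right, this step is a [2+2] cycloaddition of a ketene with an alkyne to a cyclobutenone.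

Anyone deciding whether to set this up wants a height for the pass between those two ends, and a height needs a starting point. How high is the barrier? Where does the count begin, at the two molecules apart or at the complex the pair forms? And how far does the figure move when the same structures are priced by another method?

The setting, unless another is named: electronic energy, ωB97M-V/def2-TZVP//B3LYP-D3(BJ)/def2-SVP, the gas phase, with a barrier measured from the separated molecules. Taking that plain reading, the calculation gives a 14.0 kcal/mol barrier above the separated molecules, in electronic energy at ωB97M-V/def2-TZVP//B3LYP-D3(BJ)/def2-SVP in the gas phase.

The two partners also form a complex at the reactant end of the path, and that minimum is a starting point of its own. From there the step carries an 18.4 kcal/mol barrier above the complex of the two partners, in electronic energy at ωB97M-V/def2-TZVP//B3LYP-D3(BJ)/def2-SVP in the gas phase. How far apart do the two starting points lie? Counted from the complex of the two partners the barrier in electronic energy at B3LYP-D3(BJ)/def2-SVP in the gas phase is 7.0 kcal/mol higher than counted from the separated molecules. The depth of the complex is no sharp number here: in a double-zeta basis close partners borrow each other's basis functions, and that lowers both the complex and the transition state by a few kcal/mol against the separated molecules.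

Now the structures stay put and the method used to price them changes. The barrier in electronic energy above the separated molecules in the gas phase, always with the saddle point and the minima on both sides as optimised at B3LYP-D3(BJ)/def2-SVP, comes to 8.5 kcal/mol at B3LYP-D3(BJ)/def2-SVP, 14.7 kcal/mol at B3LYP/6-31G(d), 7.8 kcal/mol at PBE0-D3(BJ)/def2-TZVP and 14.0 kcal/mol at ωB97M-V/def2-TZVP. Two comparisons start from the method that produced the geometries. In the first, going from B3LYP-D3(BJ)/def2-SVP to B3LYP/6-31G(d)//B3LYP-D3(BJ)/def2-SVP, in electronic energy in the gas phase, raises the barrier, counted from the separated molecules, by 6.2 kcal/mol. In the second, going from B3LYP-D3(BJ)/def2-SVP to PBE0-D3(BJ)/def2-TZVP//B3LYP-D3(BJ)/def2-SVP, in electronic energy in the gas phase, moves the barrier, counted from the separated molecules, by 0.7 kcal/mol: the two values count as about the same.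

Where does the step lead? The path ends at the ring of four carbons. The step brings a reaction energy that comes to -56.2 kcal/mol between the minima at the two ends of the path, in electronic energy at ωB97M-V/def2-TZVP//B3LYP-D3(BJ)/def2-SVP in the gas phase. The path also carries a reaction energy that comes to -56.5 kcal/mol between the minima at the two ends of the path, in electronic energy at B3LYP-D3(BJ)/def2-SVP in the gas phase.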